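Trust nothing that the arrow does not show. In `FC(F)/[N:1]=[CH:9]/[C:2](C(F)(F)F)=[N+:8]=[N-:6]>>FC(F)[n:1]1[n:6][n:8][c:2](C(F)(F)F)[cH:9]1` one bond has to be made, N1-N6, and none has to be broken. The step drawn here, read from left to right, is a ring closure of an alpha-diazoimine to a 1,2,3-triazole.

Check that name against the atoms. On the left stands an open chain. N1 carries the difluoromethyl group and is drawn double to C9. C9 carries one hydrogen and is joined by a single bond to C2. C2 carries the trifluoromethyl group and is drawn double to N8, and N8 is drawn double to the terminal atom N6. N8 bears the positive formal charge, N6 the negative one. On the right, N1, N6, N8, C2 and C9 make up a ring of five atoms, three of them nitrogen and two of them carbon. N8 still stands between N6 and C2, and C9 still stands between C2 and N1. Each substituent stays on its atom: the difluoromethyl group on N1, the trifluoromethyl group on C2. The formal charges are gone from the drawing. N1-C9, C9-C2, C2-N8 and N8-N6 are drawn differently on the two sides of the arrow, and a sceptic keeps them in view.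

Two conventions need stating, and the first concerns the yardstick for bonds: the bond orders are of Wiberg's kind, in the IAO basis. For the energies, unless the sentence names something else, read every energy as electronic energy at B3LYP-D3(BJ)/def2-SVP in the gas phase and every barrier as measured from the minimum at the reactant end of the path. Along the path the bonds change in one stage.

Where on the path does the transition state lie? The transition state is reached at 38% of the stretch of the path in which the bonds change. How far apart do N1 and N6 stand at that point, and at what energy? Once 38% of the stretch of the path in which the bonds change lies behind, the electronic energy at B3LYP-D3(BJ)/def2-SVP in the gas phase has come to 8.1 kcal/mol above the minimum at the reactant end of the path; N1-N6 measures 2.18 Å (bond order 0.36). How high is the barrier, then, and does a single functional carry it alone? The calculation arrives at a barrier that comes to 8.1 kcal/mol in electronic energy above the minimum at the reactant end of the path at B3LYP-D3(BJ)/def2-SVP in the gas phase. A second opinion gives a barrier that comes to 10.2 kcal/mol in electronic energy above the minimum at the reactant end of the path at ωB97M-V/def2-TZVP//B3LYP-D3(BJ)/def2-SVP in the gas phase.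

How far has the bond change come at the transition state? Judged by how far the bond change has come at the transition state, 26% (under 40% early, over 60% late), the transition state is early; the per cent of the stretch says where it lies on the way, which is another measure. And at what point of the stretch has the new bond between N1 and N6 gone half its way? N1-N6 has made half of its change by 63% of the stretch of the path in which the bonds change.

Keep looking at N6, the terminal atom of the chain on the left, and at N1. What do these two atoms show near the close of the stretch? Once 98% of the stretch of the path in which the bonds change lies behind, the electronic energy at B3LYP-D3(BJ)/def2-SVP in the gas phase has come to 8.2 kcal/mol below the minimum at the reactant end of the path; N1-N6 measures 1.44 Å (bond order 1.12).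

At 98% of that stretch the path is not yet at its end: the energy there lies 7.9 kcal/mol above the minimum at the product end of the path. The step as drawn carries a reaction energy of -16.1 kcal/mol in electronic energy between the minima at the two ends of the path at B3LYP-D3(BJ)/def2-SVP in the gas phase.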